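Which bonds have to be made and broken in `[CH3:6][OH:5].N#CC/[N:2]=[CH:1]/c1ccccc1>>[CH2:6]=[O:5].N#CC[NH:2][CH2:1]c1ccccc1`?

As drawn, from left to right, this step is an uncatalysed transfer of two hydrogens from an alcohol to an imine.

H6-C1 and H5-N2 are the two bonds to be made, and H6-C6 and O5-H5 are the two to be broken. Let us read the two sides in turn, atom by atom, starting on the left, where no atom carries a formal charge. The first molecule, `[CH3:6][OH:5]`, is methanol: C6 carries three hydrogens, H6 among them, and a single bond to O5, and O5 carries H5. The second, `N#CC/[N:2]=[CH:1]/c1ccccc1`, is an imine with a double bond between C1 and N2. Its carbon, C1, carries a phenyl ring and one hydrogen; its nitrogen, N2, carries a cyanomethyl group, which is a methylene with a cyano group on it.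

Now the right side. The first product, `[CH2:6]=[O:5]`, is formaldehyde: C6-O5 rises to a double bond, C6 has two hydrogens left, and O5 has none. The second, `N#CC[NH:2][CH2:1]c1ccccc1`, is an amine, in which C1-N2 drops to a single bond. H6 passes from C6 to C1, where it stands as the second hydrogen beside the phenyl ring. H5 passes from O5 to N2, which now bears that hydrogen, C1 and the cyanomethyl group.

One set of geometries, optimised at B3LYP-D3(BJ)/def2-SVP, serves both levels; the energies are electronic, in the gas phase; by reaction energy is meant the difference between the separate, relaxed molecules of the two sides.

From M06-2X/def2-TZVP to ωB97M-V/def2-TZVP this step's reaction energy goes from 2.9 kcal/mol to 1.3 kcal/mol, a shift of -1.6 kcal/mol.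

For this class (168 counted steps), the median shift is -1.2 kcal/mol and eight of ten fall between -1.6 kcal/mol and -0.9 kcal/mol; this step, one of those counted, lies at the lower end of that span.

With a further step of this class in hand, its reaction energy at M06-2X/def2-TZVP less 1.2 kcal/mol stands for the one at ωB97M-V/def2-TZVP, allowing 0.4 kcal/mol (how far the span above reaches from its median); the margin is on the shift between the two levels alone, not on how accurate either level is.

On this step: 2.9 kcal/mol less 1.2 kcal/mol gives 1.7 kcal/mol; the value computed at ωB97M-V/def2-TZVP is 1.3 kcal/mol; the difference, 0.4 kcal/mol, is inside the margin.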